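Look first, all of you, at what sits on the atoms that react. In `CC(=O)[N-:9][N+:1](C)=[CH2:2]` two nitrogens stand side by side. N9 carries an acetyl group and a formal negative charge. N1 carries a methyl group and a formal positive charge, and a double bond joins it to C2, a methylene end with two hydrogens. And the partner, `CO[CH:8]=[CH2:3]`? Its double bond runs between C8 and C3. C8 carries a methoxy group, bound through oxygen, and one hydrogen, while C3 is a methylene end. Written out, the step is `CC(=O)[N-:9][N+:1](C)=[CH2:2].CO[CH:8]=[CH2:3]>>CO[C@H:8]1[N:9](C(C)=O)[N:1](C)[CH2:2][CH2:3]1`. As drawn, from left to right, this step is a 1,3-dipolar cycloaddition of an azomethine imine to an alkene.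

Which atom of one molecule meets which atom of the other? You can read that off the labels across the arrow. C2-C3 forms, joining the two methylene ends. N9-C8 forms, joining the acetylated nitrogen to the carbon with the methoxy group. That makes two new bonds, each between the two molecules. What happens to the two double bonds? C2-N1 drops to a single bond, and C3-C8 drops to a single bond. And the formal charges? You will find none in the product, `CO[C@@H:8]1[CH2:3][CH2:2][N:1](C)[N:9]1C(C)=O`, whose new feature is a saturated five-membered ring of C8, N9, N1, C2 and C3. In that ring, C8 bears its methoxy group and its hydrogen and is drawn as a stereocentre. N9 bears the acetyl group, N1 bears the methyl group, and C2 and C3 are ring methylene groups.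

The geometries come from B3LYP-D3(BJ)/def2-SVP; the barriers, electronic energies in the gas phase, count from the separated molecules. 11.3 kcal/mol at M06-2X/def2-TZVP, 10.9 kcal/mol at ωB97M-V/def2-TZVP: this step's barrier moves by -0.4 kcal/mol between the two. The class's own record, 95 steps computed alike: a median move of -0.2 kcal/mol, eight of ten from -0.7 kcal/mol to +0.1 kcal/mol: this step lies inside that span. A small median move, -0.2 kcal/mol: on a next step of this class computed alike allow for 0.5 kcal/mol around the barrier at M06-2X/def2-TZVP with the median added: so near the sum came to the barrier at ωB97M-V/def2-TZVP in eight of ten or more of these steps. For this step too the sum came within the allowance: 11.1 kcal/mol, 0.2 kcal/mol from its barrier at ωB97M-V/def2-TZVP.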